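`[Pd+:4]<-1<-2([c:2]3cccc(/C=N/NC(CSc4nnnn4C)=O)c3)(<-[P:3](C)(C)CCC[P:5]2(C)C)<-[CH2:1]=[CH:6]1C(OC)=O`

A: The chelate ring through P3 and P5, the methyl ester and the hydrazone chain on the aryl ring stay the same on both sides of the step.

B: Here is the step: `[Pd+:4]<-1<-2([c:2]3cccc(/C=N/NC(CSc4nnnn4C)=O)c3)(<-[P:3](C)(C)CCC[P:5]2(C)C)<-[CH2:1]=[CH:6]1C(OC)=O>>[Pd+:4]<-1<-2<-3([C@H:6](C(OC)=O)[CH2:1][c:2]24[cH]3c(ccc4)/C=N/NC(CSc2n(nnn2)C)=O)<-[P:5](CCC[P:3]1(C)C)(C)C`. The step is the shift of an aryl carbon from cationic palladium to a bound alkene.

A: What sits on the metal?

B: At the start Pd4 carries bis(dimethylphosphino)propane. Pd4 also holds the aryl carbon C2 and the acrylate alkene, C1 and C6. Arrows in the drawing mark ligand atoms that lend electrons to the metal, and arrows from neighbouring carbons stand for one side-on hold. The complex is a cation with one charge, treated without a counterion. OrbMol v2 (a neural network potential) produced coordinates and energies.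

A: Which bonds change?

B: In the drawing C2-C1 forms while Pd4-C1 breaks and Pd4-C2 loosens. At the start C2 stands across Pd4 from P3, at the end C6 from P5; forms with the ligands rearranged were left out. The alkene starts near the plane of the other ligands, so no turn from an upright form is in the barrier. At the end the ring that moved is held side-on by Pd4, through C2 and a neighbouring carbon, drawn as two arrows.

A: This is one step of the cycle, from a complex taken as formed. Tell me the forecast.

B: The forecaster saw the drawing, the kind of step, the method and a note on the starting form, but no number. The forecaster read a cationic centre held by two small, strongly donating phosphines, with the acrylate needing little reorganisation. It took the electron-poor alkene to be held fairly weakly, and it counted P5 as weakening that hold further, which lowered the barrier. It reasoned that the aryl pi system kept touching the metal while C2 shifted towards C1, giving a tight saddle point with C2 still near Pd4. Attack at the unsubstituted C1 put the metal on the ester-bearing carbon C6, which it judged electronically favoured and sterically easy. The electron-rich phosphines made the cation a little less electrophilic, and it settled on a moderate barrier. It treated the hydrazone chain as remote, with little effect beyond possible contacts. It set the loss of an alkene pi bond and a metal-aryl bond against a new carbon-carbon sigma bond and a metal-alkyl bond, with the arene partly refilling the vacant site, and it called the step clearly exothermic.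

A: What did the calculation rest on?

B: OrbMol v2 aims to copy ωB97M-V/def2-TZVPD, and a small network taught at that level on similar steps corrected the electronic energies.

A: Give the energies.

B: Barriers are counted from the starting form, in gas-phase electronic energy. The step crosses a saddle point 4.2 kcal/mol above the start. The barrier comes from one initial conformer. The step ends 24.1 kcal/mol below its start. The product then faces an activation barrier of 28.3 kcal/mol for the way back.

A: How did the forecast fare on those?

B: The guess for the barrier, 15.0 kcal/mol, proved 10.8 kcal/mol too high. On end minus start the forecaster said -16.0 kcal/mol, which is 8.1 kcal/mol too high.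

A: And the atoms?

B: Before the step Pd4-C1 is 2.36 Å, at the saddle point 2.32 Å, after the step 2.79 Å. Pd4-C6 runs from 2.15 Å in the transition structure to 2.09 Å after the step. C6-C1 runs from 1.36 Å before the step to 1.41 Å at the saddle and to 1.52 Å after the step. Before the step Pd4-P3 is 2.39 Å, at the transition state 2.31 Å, after the step 2.25 Å. Pd4-P5 is 2.29 Å before the step, 2.32 Å at the transition state and 2.37 Å after the step. C2-C1 is 2.62 Å before the step, 2.08 Å in the transition state and 1.52 Å after the step. The guess for C2-C1 in the transition structure, 2.02 Å, was 0.06 Å too short. Before the step Pd4-C2 is 2.06 Å, at the transition state 2.14 Å. For Pd4-C2 at the saddle point the guess, 2.14 Å, equals what was computed.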